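`CNC(=O)[C@H:2]([CH:1]=[CH2:6])[O:3][C:7](OC)=[CH2:8]`

Two bonds carry this step: C8-C6 forms, and O3-C2 breaks. The starting material is `CNC(=O)[C@H:2]([CH:1]=[CH2:6])[O:3][C:7](OC)=[CH2:8]`. In it C2 bears the methylamide group, the vinyl group C1-C6 and the oxygen O3. O3 is joined to C7, which holds a methoxy group and the methylene end C8. The product is `CNC(=O)/[CH:2]=[CH:1]\[CH2:6][CH2:8][C:7](OC)=[O:3]`. Around the two main events the drawn structures change as well. C7-O3 rises to a double bond and becomes the carbonyl of a methyl ester. C2-C1 rises to a double bond next to the amide. C8-C7 drops to a single bond. C1-C6 drops to a single bond. At the saddle point the reacting atoms form a ring of six atoms, and its shape is a boat.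

The saddle point and the minima on both sides were optimised at B3LYP-D3(BJ)/def2-SVP in the gas phase; each further level named below is a single point on those structures. How high is the climb to the saddle point? How does the energy of the ester product compare with that of the starting material? And what number does each of the other levels put on the same climb?

A word on conventions: unless something else is named, an energy here is an electronic energy at B3LYP-D3(BJ)/def2-SVP in the gas phase, and a barrier is counted from the reactant at its lowest located minimum. For the climb, the geometry's own level yields a barrier of 22.0 kcal/mol in electronic energy above the reactant at its lowest located minimum at B3LYP-D3(BJ)/def2-SVP in the gas phase. For the whole step it finds a -38.7 kcal/mol reaction energy in electronic energy between the separate, relaxed molecules of the two sides at B3LYP-D3(BJ)/def2-SVP in the gas phase.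

Next comes the same functional name with the triple-zeta basis set, where the result is a barrier of 21.0 kcal/mol in electronic energy above the reactant at its lowest located minimum at B3LYP-D3(BJ)/def2-TZVP//B3LYP-D3(BJ)/def2-SVP in the gas phase. As for the shift, set against B3LYP-D3(BJ)/def2-SVP, B3LYP-D3(BJ)/def2-TZVP//B3LYP-D3(BJ)/def2-SVP moves the barrier, counted from the reactant at its lowest located minimum, by 1.0 kcal/mol, which counts as about the same, both in electronic energy in the gas phase. The step as a whole has a -38.1 kcal/mol reaction energy in electronic energy between the separate, relaxed molecules of the two sides at B3LYP-D3(BJ)/def2-TZVP//B3LYP-D3(BJ)/def2-SVP in the gas phase.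

The second family of levels comes in two basis sets. One of them yields a barrier of 29.4 kcal/mol in electronic energy above the reactant at its lowest located minimum at M06-2X/6-31G(d)//B3LYP-D3(BJ)/def2-SVP in the gas phase. Set against B3LYP-D3(BJ)/def2-SVP, M06-2X/6-31G(d)//B3LYP-D3(BJ)/def2-SVP raises the barrier, counted from the reactant at its lowest located minimum, by 7.3 kcal/mol, both in electronic energy in the gas phase. The other yields a barrier of 30.6 kcal/mol in electronic energy above the reactant at its lowest located minimum at M06-2X/def2-TZVP//B3LYP-D3(BJ)/def2-SVP in the gas phase. Set against B3LYP-D3(BJ)/def2-SVP, M06-2X/def2-TZVP//B3LYP-D3(BJ)/def2-SVP raises the barrier, counted from the reactant at its lowest located minimum, by 8.6 kcal/mol, both in electronic energy in the gas phase.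

One level remains, and it returns a barrier of 28.1 kcal/mol in electronic energy above the reactant at its lowest located minimum at ωB97X-D/def2-TZVP//B3LYP-D3(BJ)/def2-SVP in the gas phase. Set against B3LYP-D3(BJ)/def2-SVP, ωB97X-D/def2-TZVP//B3LYP-D3(BJ)/def2-SVP raises the barrier, counted from the reactant at its lowest located minimum, by 6.1 kcal/mol, both in electronic energy in the gas phase.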